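First thought on seeing this drawing: watch the bridge of two nitrogens. The step as drawn is `CN(C)[C@H]1[C@H](C#N)[C@H:9]2[N:3]=[N:7][C@:6]1(C)[N:1]=[N:2]2>>CN(C)[C@H]1[C@H](C#N)[CH:9]=[N:3][N:7]=[C:6]1C.[N:2]#[N:1]`.

As drawn, from left to right, this step is a retro-Diels-Alder loss of dinitrogen from the bicyclic adduct of an azine and an alkene.

Read the starting material like any bicycle on the bench. N1 and N2 span the two bridgehead carbons, C6 and C9. A second bridge is made of N3 and N7, and the third is the pair of saturated carbons that carry the dimethylamino and cyano groups. C6 bears a methyl group. C9 bears a hydrogen and is joined to the carbon with the cyano group. C6-N1 and N2-C9 break, and N1-N2 leaves as the triple bond of dinitrogen. C6-N7 and C9-N3 rise to double bonds and N3-N7 drops to a single bond. What stays behind is a six-membered ring that still holds its dimethylamino, cyano and methyl groups.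

The forecaster reasoned that the step should run strongly downhill. It reasoned that dinitrogen would leave as an exceptionally stable triple-bonded molecule and that the ring would gain a conjugated system. The forecaster concluded that the transition state should come early. The forecaster argued that C6 should carry radical or cationic character better than C9, because C6 would be the fully substituted bridgehead and C9 would have the cyano-bearing carbon beside it. The forecaster expected C6-N1 to be the longer bond at the saddle point and N2-C9 to be the shorter. It thought that the tertiary bridgehead and the growing conjugation should make the barrier easier to cross. The forecaster guessed one value for the barrier and one length for each bond.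

A chemist reading this wants three things from the calculation: how high the climb is, how long the two breaking bonds get, and where on the path the top stands.

Start with the energy. For the energies, unless something else is named, an energy here is an electronic energy at ωB97M-V/def2-TZVP on geometries from B3LYP-D3(BJ)/def2-SVP in the gas phase and a barrier is counted from the minimum at the reactant end of the path. The calculation gives the step a reaction energy of -37.6 kcal/mol at ωB97M-V/def2-TZVP//B3LYP-D3(BJ)/def2-SVP in the gas phase, in electronic energy, between the minima at the two ends of the path. For the climb it gives an 11.2 kcal/mol barrier at ωB97M-V/def2-TZVP//B3LYP-D3(BJ)/def2-SVP in the gas phase, in electronic energy, above the minimum at the reactant end of the path. The blind forecast of 26.0 kcal/mol for the barrier in electronic energy above the minimum at the reactant end of the path at ωB97M-V/def2-TZVP//B3LYP-D3(BJ)/def2-SVP in the gas phase lies 14.8 kcal/mol over the calculated value.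

Next come the two bonds that have to go. The optimised starting structure has C6-N1 at 1.49 Å at the reactant end of the path and N2-C9 at 1.48 Å. Then comes C6-N1 at 1.82 Å at the transition state. The forecast of 2.20 Å for C6-N1 is 0.38 Å longer than the calculated value. Its partner on the other bridgehead comes with N2-C9 at 1.81 Å. The forecast of 2.05 Å for N2-C9 is 0.24 Å longer than the calculated value. Side by side, C6-N1 at the transition state, 1.82 Å, and N2-C9, 1.81 Å, are about the same.

Lengths alone leave open how much bonding is still there, and for that the bond orders help. Charges are IAO charges and bond orders are Wiberg bond orders in the IAO basis, at B3LYP-D3(BJ)/def2-SVP. The two breaking bonds show a C6-N1 bond order of 0.55 at the transition state and an N2-C9 bond order of 0.57. The ring carries a C6-N7 bond order of 1.26 and a C9-N3 bond order of 1.28, next to an N3-N7 bond order of 1.53. The departing pair of nitrogens has an N1-N2 bond order of 2.35. Those same two nitrogens begin with a charge of -0.10 e on N1 at the reactant end of the path and a charge of -0.10 e on N2, and at the top of the climb they have a charge of -0.05 e on N1 at the transition state and a charge of -0.04 e on N2.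

Now the timing of the two breaking bonds. Along the path C6-N1 and N2-C9 change together, with a synchronicity of 0.99 at the transition state. Along the path the bonds change in one stage.

How far along is the top of the climb? C6-N1 stands at 42% of its change in bond order at the transition state, and N2-C9 stands at 41% of its change in bond order. The two breaking bonds have made 41% of their change in bond order on average. The blind forecast that the transition state would be early does not hold: the saddle point is central.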